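Look at the step on the board with me: `COC(=O)[c:9]1c(=O)o[cH:5][cH:8][cH:6]1.Br[CH:1]=[CH2:2]>>COC(=O)[C@@:9]12C(=O)O[C@@H:5]([CH:8]=[CH:6]1)[CH2:2][C@H:1]2Br`. Two bonds have to be made, C9-C1 and C5-C2, and no bond breaks outright. C1 carries the bromine, C9 carries the ester group, and C5 is bonded to the ring oxygen. C1-C2 drops to a single bond. In the ring, C9-C6 and C8-C5 each drop to a single bond, and C6-C8 rises to a double bond. What do you get? The six-membered ring stays, now bridged across C9 and C5 by C1 and C2. As drawn, from left to right, this step is a Diels-Alder reaction of a 2-pyrone with an alkene.

Now your questions. How high is the barrier of this step? When somebody quotes that barrier, which number do they mean, and does it stay put as the kind of energy changes? Where does the path end?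

Before any number, we agree on the setting, unless another is named: electronic energy, ωB97M-V/def2-TZVP//B3LYP-D3(BJ)/def2-SVP, the gas phase; a barrier is measured from the separated molecules. On that footing, the calculation gives a barrier in electronic energy above the separated molecules at ωB97M-V/def2-TZVP//B3LYP-D3(BJ)/def2-SVP in the gas phase that comes to 18.6 kcal/mol. That is our starting point.

Now give the molecules their vibrations. What does zero-point energy do? Include it and you get a barrier in electronic energy with zero-point energy above the separated molecules at ωB97M-V/def2-TZVP//B3LYP-D3(BJ)/def2-SVP in the gas phase that comes to 20.0 kcal/mol. Go on to enthalpy, and you read a barrier in enthalpy above the separated molecules at ωB97M-V/def2-TZVP//B3LYP-D3(BJ)/def2-SVP in the gas phase that comes to 19.3 kcal/mol. And free energy? Here you find a barrier in free energy (harmonic, 1 atm) above the separated molecules at ωB97M-V/def2-TZVP//B3LYP-D3(BJ)/def2-SVP in the gas phase that comes to 33.7 kcal/mol. Treat the low modes after Grimme and you have a barrier in free energy (low modes after Grimme, 1 atm) above the separated molecules at ωB97M-V/def2-TZVP//B3LYP-D3(BJ)/def2-SVP in the gas phase that comes to 34.0 kcal/mol.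

One choice remains, the reference. The standard state of a free energy says at which reference each molecule is counted, a gas at a fixed pressure or a dissolved species at a fixed molar concentration. Change to the molar reference, and the harmonic treatment shows a barrier in free energy (harmonic, 1 M) above the separated molecules at ωB97M-V/def2-TZVP//B3LYP-D3(BJ)/def2-SVP in the gas phase that comes to 31.8 kcal/mol. The Grimme treatment on that reference shows a barrier in free energy (low modes after Grimme, 1 M) above the separated molecules at ωB97M-V/def2-TZVP//B3LYP-D3(BJ)/def2-SVP in the gas phase that comes to 32.1 kcal/mol. All of these belong to one and the same saddle point.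

Where does the step lead? The step shows a reaction energy of -26.4 kcal/mol in electronic energy between the minima at the two ends of the path at ωB97M-V/def2-TZVP//B3LYP-D3(BJ)/def2-SVP in the gas phase. The path also shows a reaction energy of -19.3 kcal/mol in electronic energy between the minima at the two ends of the path at B3LYP-D3(BJ)/def2-SVP in the gas phase.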